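On the left stand two molecules. In `N#Cc1ccc([N:3]=[N+:8]=[N-:7])cc1` the three nitrogens N3, N8 and N7 form an unbranched chain, with a formal plus charge on the middle atom N8 and a formal minus charge on the terminal atom N7. N3 carries a benzene ring, and that ring bears a cyano group at the position opposite. In `O=[N+]([O-])[CH:4]=[CH2:5]` the nitro group sits on C4, which also carries one hydrogen, and C5 is a methylene end with no substituent.

The whole reaction is `N#Cc1ccc([N:3]=[N+:8]=[N-:7])cc1.O=[N+]([O-])[CH:4]=[CH2:5]>>N#Cc1ccc([N:3]2[N:8]=[N:7][C@H:4]([N+](=O)[O-])[CH2:5]2)cc1`. Two bonds form, N3-C5 and N7-C4, and C5-C4 and N3-N8 each drop to a single bond. The molecule on the right holds a five-membered ring in addition to the benzene ring, built from three nitrogens and two carbons. As drawn, the carbon with the nitro group is bonded to N7, and the nitrogen with the benzene ring is bonded to C5.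

The step drawn here, read from left to right, is a 1,3-dipolar cycloaddition of an azide to an alkene.

Three things are open: where the transition state lies, how far the forming bonds have come there, and how high the climb is.

For what comes next, here the level is B3LYP-D3(BJ)/def2-SVP in the gas phase, energies are told in electronic energy and a barrier is measured from the complex of the two partners, save where something else is named. Bond orders are Wiberg bond orders in the IAO basis. The atoms to look at are the two pairs N3 with C5 and N7 with C4. For these pairs, 2% of the way along the stretch of the path in which the bonds change, the electronic energy at B3LYP-D3(BJ)/def2-SVP in the gas phase lies 8.1 kcal/mol above the complex of the two partners; N3-C5 measures 2.47 Å (bond order 0.07), N7-C4 measures 2.71 Å (0.04).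

Where does the transition state lie? The transition state comes at 47% of the stretch of the path in which the bonds change.

How far have the two forming bonds come at the transition state? The two forming bonds have made 36% of their change in bond order at the transition state, on average: by that measure (under 40% early, over 60% late) it is early; where it lies on the way, in per cent of the stretch, is another measure.

How high is the climb to the transition state? The calculation gives a barrier of 17.8 kcal/mol at B3LYP-D3(BJ)/def2-SVP in the gas phase, in electronic energy, above the complex of the two partners. Next to it stands a barrier of 21.2 kcal/mol at ωB97M-V/def2-TZVP//B3LYP-D3(BJ)/def2-SVP in the gas phase, in electronic energy, above the complex of the two partners. The path has a single stage.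

Back to the atoms N3, C5, N7 and C4, now on the product side of the transition state. For the same two pairs, 96% of the way along the stretch of the path in which the bonds change, the electronic energy at B3LYP-D3(BJ)/def2-SVP in the gas phase lies 11.2 kcal/mol below the complex of the two partners; N3-C5 measures 1.55 Å (bond order 0.91), N7-C4 measures 1.63 Å (0.89).

The path goes on beyond the point at 96% of that stretch: the energy there is still 9.1 kcal/mol above the minimum at the product end of the path. The step as a whole comes to a -20.3 kcal/mol reaction energy at B3LYP-D3(BJ)/def2-SVP in the gas phase, in electronic energy, between the minima at the two ends of the path.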